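Take the step `[CuH:1]<-1<-2(<-[CH2:4]=[CH:3]2CSc2sc(nn2)-c2n(C)nc(CC)c2Cl)<-[P:2](CC[P]1(C(C)C)C(C)C)(C(C)C)C(C)C>>[Cu:1]<-1(<-[P:2](CC[P]1(C(C)C)C(C)C)(C(C)C)C(C)C)[C@H:3]([CH3:4])CSc1sc(-c2n(nc(CC)c2Cl)C)nn1`: by the drawing, C4-H1 forms while Cu1-H1 and Cu1-C4 break. What happens here is the shift of a hydride from copper to the end carbon of a bound alkene. At the start Cu1 bears H1, the side-on alkene C3-C4, and P2 with its partner phosphorus atom. At the start Cu1 carries bis(diisopropylphosphino)ethane. C4 is the terminal methylene of the alkene, and C3 carries a thioether side chain whose sulfur leads to a linked pair of nitrogen-containing aromatic rings, the outer ring bearing chlorine, ethyl and methyl groups; neither ring is bonded to copper. At the end Cu1 bears C3 as an alkyl carbon, C3 is a stereocentre, and C4 has become a methyl group that includes the former H1. Both energies and geometries were computed with a neural network potential named OrbMol v2; OrbMol v2 imitates ωB97M-V/def2-TZVPD, and a small network taught at that level on like steps corrected both geometries and energies. The drawing leaves some matters open. Which carbon of the alkene receives H1? The direction of addition was fixed by the drawing and not chosen by the calculation, and the direction with Cu1 on C4 is not part of this account. Is the alkene the only group open to the hydride? Whether the hydride would take another group of the molecule first was not examined. Which spin state applies? All three points were computed with paired spins, as a singlet. What stands before this complex in the cycle? This is one step of the cycle, from a complex treated as formed. The geometry can now be followed through the step, starting with the hydrogen in transit. Cu1-H1 is 1.60 Å both in the first minimum and at the saddle point. On the receiving side, C4-H1 runs from 1.70 Å at the saddle to 1.10 Å in the second minimum. The alkene carbons change as well: C3-C4 is 1.36 Å in the first minimum, 1.42 Å in the transition structure and 1.53 Å in the second minimum. At the metal, Cu1-C4 is 2.09 Å at the saddle, against 2.13 Å in the first minimum and 2.94 Å in the second minimum. The alkyl carbon takes up its place on copper: Cu1-C3 is 2.00 Å in the second minimum. Both phosphorus atoms stay on Cu1 through the step, and Cu1-P2 moves from 2.27 Å at the saddle point to 2.30 Å in the second minimum. Numbers mean gas-phase electronic energy, counted from the starting minimum. The forward step demands a climb of 8.6 kcal/mol to the saddle point. The barrier is that of one initial conformer. The second minimum sits 18.2 kcal/mol below the first. The same profile gives 26.8 kcal/mol for the reverse step. One caution attaches to these energies: the electronic energies contain no zero-point energy, while a hydrogen moves in this step.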